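Two reactions to keep side by side, the tert-butyl member `CC(C)(C)[C:4]1([C:7](=O)[N:8]=[N+:3]=[N-:6])CCC1>>CC(C)(C)[C:4]1([N:8]=[C:7]=O)CCC1.[N:3]#[N:6]` and the 2-pyridyl member `O=[C:7]([N:8]=[N+:3]=[N-:6])[C:4]1(c2ccccn2)CCC1>>[N:6]#[N:3].O=[C:7]=[N:8][C:4]1(c2ccccn2)CCC1`.

Taken from left to right as drawn, the one reaction is a Curtius rearrangement and so is the other.

Same in both: the left-hand side is one molecule, an acyl azide. C4 is a carbon of a four-membered ring and carries the carbonyl carbon C7; C7 is bonded to N8, and the azide chain runs on from N8 through N3 to the terminal N6. The right-hand side is two molecules, an isocyanate and dinitrogen, the latter made of N3 and N6.

Bond changes, told once for both members. New on the right: C4-N8 forms. Gone from the left: C4-C7 breaks, and N8-N3 breaks. Two bonds between atoms that stay joined also differ as drawn: C7-N8 rises to a double bond, and N3-N6 rises to a triple bond. Note that C4 has swapped its partner, from C7 to N8.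

The one group that changes from member to member is the non-ring substituent on C4. In the tert-butyl member it is a tert-butyl group, attached through its quaternary carbon. In the 2-pyridyl member it is a 2-pyridyl group, attached through the ring carbon next to the pyridine nitrogen, so that nitrogen stands two bonds from C4. On each side of each reaction the group is bonded directly to C4, which makes it a substituent on an atom whose bonds change.

In the solvent model no structure is relaxed again: reactants and products stand as optimised in the gas phase; which member has the lower, that is the more negative, reaction energy is said only for differences above 1.0 kcal/mol; the reaction energies compared are electronic ones, from the single level B3LYP-D3(BJ)/def2-SVP; right-hand side less left-hand side, taken between the separate, relaxed molecules of the two sides: that is either member's reaction energy.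

The reaction energies in the gas phase are -47.2 kcal/mol (the tert-butyl member) and -46.3 kcal/mol (the 2-pyridyl member); with a difference of 0.9 kcal/mol no lower member is named.

In a conductor-like polarizable continuum model of toluene, -46.8 kcal/mol is computed as the reaction energy of the tert-butyl member, -45.6 kcal/mol as that of the 2-pyridyl member; the tert-butyl member's reaction energy is the lower of the two, by 1.2 kcal/mol.

On paper, the 2-pyridyl member's reaction forwards and the tert-butyl member's backwards add up to an exchange, whose energy is the 2-pyridyl member's reaction energy less the tert-butyl member's.

Between the gas phase and the conductor-like model of toluene the shifts in reaction energy are +0.4 kcal/mol for the tert-butyl member, +0.7 kcal/mol for the 2-pyridyl member; that takes the difference from +0.9 kcal/mol to +1.2 kcal/mol: a change of 0.3 kcal/mol.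

Within the class (297 counted pairs from 203 reactions), signs aside, the median is 0.3 kcal/mol for a reaction energy's shift and 0.2 kcal/mol for a difference's change, and 0.5 kcal/mol bounds the change in eight pairs out of ten; ranking is possible in the gas phase for 148 pairs: in the conductor-like model of toluene the ranking comes out the same in 139, opposite in none, too close to call in 9; this pair was itself counted.

If the pair is a new one of this class, carry the difference in the gas phase over unchanged; eight times out of ten the difference in the conductor-like model of toluene lies within 0.5 kcal/mol of that; in 139 of the 148 ranked pairs the lower member stays the same; one reaction energy alone shifts by 0.3 kcal/mol in the median, more than the 0.2 kcal/mol of a difference but short of double; the accuracy of the continuum model is not what these counts test.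

In this pair the difference changes by 0.3 kcal/mol, within the rule's 0.5 kcal/mol; the call is too close in the gas phase; in the conductor-like model of toluene the lower reaction energy belongs to the tert-butyl member.

How often such an estimate holds was counted on some computed cases of the class; for further cases it may hold less often.

B3LYP-D3(BJ)/def2-SVP puts the gas-phase reaction energies too high: on the same geometries ωB97M-V/def2-TZVP gives -56.5 kcal/mol for the tert-butyl member and -55.5 kcal/mol for the 2-pyridyl member.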